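The forecaster reasoned from `C[N:5]=[N+:1]=[N-:3].CN(C)[CH:8]=[CH2:9]>>CN(C)[C@H:8]1[N:3]=[N:1][N:5](C)[CH2:9]1` that the dimethylamino group on C8 should raise the highest occupied orbital of the alkene and push electron density onto C9. The step drawn here, read from left to right, is a 1,3-dipolar cycloaddition of an azide to an alkene. Partner A is `C[N:5]=[N+:1]=[N-:3]`, which bears N1, N3 and N5, and partner B is `[CH2:9]=[CH:8]N(C)C`, which bears C8 and C9.

Before any number, what can the drawing alone settle? It settles which atoms meet: N5, which carries the methyl group, joins C9 and N3 joins C8, so a five-membered ring closes. C9-C8 drops to a single bond, and N5-N1 drops to a single bond as well. The drawing leaves three things open: how long the new bonds are at the transition state, where that state lies on the path, and how high the barrier stands.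

The forecaster concluded that the main interaction should run from the occupied orbital of partner B into the empty orbital of partner A. It expected the strong polarization of both partners to leave the two forming bonds unequal. It pictured N5-C9 as the more developed bond, and it reasoned that N3-C8 should stay longer since C8 could tolerate partial cationic character beside the amino lone pair. The forecaster reasoned that trading two pi bonds for two sigma bonds should release much energy and bring the transition state early with both forming bonds still long. It also reasoned that the matching of the two partners should lower the barrier.

Each of those claims needs its own test. Does the path break into separate events? Along the path the bonds change in one stage.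

How long, then, is N5-C9? Computed, the path runs to N5-C9 measuring 1.46 Å at the product end of the path; the optimised structure has N5-C9 measuring 2.06 Å at the transition state. The forecast of 2.10 Å for N5-C9 came out 0.04 Å too long, which counts as a hit.

The same question goes to N3-C8. Here the path runs to N3-C8 measuring 1.50 Å at the product end of the path, and the optimised structure has N3-C8 measuring 2.25 Å at the transition state. The forecast of 2.40 Å for N3-C8 came out 0.15 Å too long, which counts as a hit.

A distance alone does not say how much bonding is present, so what do these contacts carry? The charges are IAO charges and the bond orders are of Wiberg's kind, in the IAO basis, at B3LYP-D3(BJ)/def2-SVP. The forming bonds show N5-C9 with a bond order of 0.39 at the transition state and N3-C8 with a bond order of 0.31. Within the partners, the calculation has N5-N1 with a bond order of 1.39, C9-C8 with a bond order of 1.45 and N1-N3 with a bond order of 2.06.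

How far has each forming bond come from where it began? N5-C9 has covered 39% of the way to its product bond order, and N3-C8 has covered 33% of the way to its product bond order. The two forming bonds have made 36% of their change in bond order on average, and the two stand at a synchronicity of 0.91 at the transition state. Where on the path does that place the transition state? The blind forecast that the transition state would be early holds: the saddle point is early.

That leaves the energy, and its terms have to be fixed before anything else. Unless something else is named, an energy here is an electronic energy at ωB97M-V/def2-TZVP on geometries from B3LYP-D3(BJ)/def2-SVP in the gas phase, and a barrier is counted from the separated molecules. What separates the two ends of the step? The calculation arrives at a reaction energy in electronic energy between the separate, relaxed molecules of the two sides at ωB97M-V/def2-TZVP//B3LYP-D3(BJ)/def2-SVP in the gas phase that comes to -28.4 kcal/mol.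

What does each partner pay for its shape at the transition state? The electronic distortion energy of partner A at B3LYP-D3(BJ)/def2-SVP in the gas phase, 25.3 kcal/mol, is larger than that of partner B, 7.6 kcal/mol. The partners answer that cost with an electronic interaction energy of -15.7 kcal/mol between the two distorted partners at the transition state at B3LYP-D3(BJ)/def2-SVP in the gas phase. The 25.3 kcal/mol of electronic energy to distort partner A, the 7.6 kcal/mol of electronic energy to distort partner B and the electronic interaction energy of -15.7 kcal/mol between them add up to the barrier of 17.2 kcal/mol in electronic energy above the separated molecules at B3LYP-D3(BJ)/def2-SVP in the gas phase.

One question stays open: how high is the climb in the energy named at the outset? The computed answer is a barrier in electronic energy above the separated molecules at ωB97M-V/def2-TZVP//B3LYP-D3(BJ)/def2-SVP in the gas phase that comes to 23.8 kcal/mol. The blind forecast of 17.0 kcal/mol for the barrier in electronic energy above the separated molecules at ωB97M-V/def2-TZVP//B3LYP-D3(BJ)/def2-SVP in the gas phase came out 6.8 kcal/mol too low.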